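As drawn, `[CH3:7][OH:3].COC[C:4](c1ccccn1)=[O:5]>>[CH2:7]=[O:3].COC[C@H:4](c1ccccn1)[OH:5]` has a hydroxyl group on C7 and a carbonyl oxygen on C4, with a pyridine ring and a methoxymethyl group beside the carbonyl carbon. The step drawn here, read from left to right, is an uncatalysed transfer of two hydrogens from an alcohol to a carbonyl group. The alcohol is methanol: C7 carries three hydrogens, one of them the named H7, and its fourth bond joins it to O3, which bears H3. In the ketone, C4 is the carbonyl carbon, doubly bonded to O5, and it bears no hydrogen. Its two carbon neighbours are a methylene carbon, which carries a methoxy group through an ether oxygen, and a ring carbon of the pyridine, which stands directly beside the ring nitrogen. The pyridine ring has six members, five carbons and one nitrogen, and it appears unchanged on both sides of the reaction, as does the methoxymethyl chain. All the species are neutral, with no formal charge on any atom. Two bonds to hydrogen break, H7-C7 and O3-H3, and two form, H7-C4 and H3-O5. H7 belongs to C7 on the left and to C4 on the right; H3 belongs to O3 on the left and to O5 on the right. In the same step, C7-O3 rises to a double bond and C4-O5 drops to a single bond. The right side holds formaldehyde, `C=O`, with its new carbon-oxygen double bond, and the secondary alcohol `COC[C@@H:4]([OH:5])c1ccccn1`, whose C4 now bears a hydrogen, a hydroxyl group, the methylene carbon and the pyridine ring carbon. These are four different groups, and C4 is a stereocentre, drawn as one configuration. Counted from the separated molecules; in this class two molecules meet at the saddle point; all at B3LYP-D3(BJ)/def2-SVP, geometries and harmonic frequencies too, as ideal gases at 298.15 K and 1 atm each. From electronic to Gibbs free energy a barrier adds three changes: zero-point energy, thermal enthalpy, and entropy times minus the temperature. In electronic energy 23.2 kcal/mol, in free energy 32.1 kcal/mol: this reaction's correction comes to +8.9 kcal/mol. Two molecules become one unit at the saddle point, so free motion turns into vibration: the entropy term alone comes to +12.6 kcal/mol. 91 reactions counted for the class: a median correction of +9.7 kcal/mol, four in five between +8.9 kcal/mol and +10.4 kcal/mol; here it lies at the lower end of that range. For a further reaction of the class: its electronic barrier plus 9.7 kcal/mol, margin 0.8 kcal/mol: enough in at least four of five counted reactions. Here: 23.2 kcal/mol plus 9.7 kcal/mol makes 32.9 kcal/mol, against 32.1 kcal/mol computed: 0.8 kcal/mol apart, inside the margin. This step's electronic barrier is better taken from ωB97M-V/def2-TZVP, which on the same geometries gives 32.1 kcal/mol.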